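Which bonds have to be made and which have to be broken in `C[C:4]#[N+:5][CH2-:2].C[N:1]=[CH2:3]>>C[C:4]1=[N:5][CH2:2][N:1](C)[CH2:3]1`?

Two bonds have to be made, C4-C3 and C2-N1, and C3-N1 drops to a single bond; no atom pair in the drawing parts completely. As drawn, from left to right, this step is a 1,3-dipolar cycloaddition of a nitrile ylide to an imine. Take the left side one molecule at a time. The nitrile ylide is `C[C:4]#[N+:5][CH2-:2]`: C4 bears a methyl group and a carbon-nitrogen triple bond, N5 carries the positive charge, and the methylene carbon C2 on N5 carries the negative charge. The imine is `C[N:1]=[CH2:3]`, with a methyl group on N1 and the methylene carbon C3 at the other end of its double bond. The product is `C[C:4]1=[N:5][CH2:2][N:1](C)[CH2:3]1`, a five-membered ring of C4, N5, C2, N1 and C3 with no formal charges. The triple bond of the ylide appears there as a carbon-nitrogen double bond. C2 and C3 are ring methylene carbons, and the methyl groups stand on C4 and N1.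

The geometries come from B3LYP-D3(BJ)/def2-SVP and stay the same at both levels; all energies are electronic energies in the gas phase; reaction energies are differences between the separate, relaxed molecules of the two sides. This step's reaction energy reads -64.6 kcal/mol at B3LYP-D3(BJ)/def2-SVP and -70.0 kcal/mol at ωB97M-V/def2-TZVP: a shift of -5.4 kcal/mol. Within the class, over 45 counted steps, shifts run from -5.6 kcal/mol to -3.9 kcal/mol in eight cases of ten, with a median of -4.8 kcal/mol; this step, one of those counted, lies inside that span. For a further step of this class, the estimate of the reaction energy at ωB97M-V/def2-TZVP is the value at B3LYP-D3(BJ)/def2-SVP less 4.8 kcal/mol; the margin is 0.9 kcal/mol, as far as that span reaches from the median; what the margin covers is the shift's spread among the counted steps, not the error of either level. Worked on this step, -64.6 kcal/mol less 4.8 kcal/mol makes -69.4 kcal/mol, against -70.0 kcal/mol at ωB97M-V/def2-TZVP; the difference, 0.6 kcal/mol, is inside the margin.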